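`[CH2:9]=[CH:1][CH:8]=[CH2:7].O=C/[CH:5]=[CH:6]/Cl>>O=C[C@@H:5]1[CH2:9][CH:1]=[CH:8][CH2:7][C@H:6]1Cl`

`[CH2:9]=[CH:1][CH:8]=[CH2:7].O=C/[CH:5]=[CH:6]/C(F)(F)F>>O=C[C@H:5]1[CH2:9][CH:1]=[CH:8][CH2:7][C@@H:6]1C(F)(F)F`

The pair shown is made of two reactions of a single class: from left to right as drawn, a Diels-Alder reaction each time.

The chloro member and the trifluoromethyl member share one molecule on the left-hand side, the diene `[CH2:9]=[CH:1][CH:8]=[CH2:7]`, a chain of four carbons, C9, C1, C8 and C7, with a double bond at each end. Its partner is `O=C/[CH:5]=[CH:6]/Cl` in the chloro member and `O=C/[CH:5]=[CH:6]/C(F)(F)F` in the trifluoromethyl member: in each, C5 and C6 are joined by a double bond, and C5 carries a formyl group. The right-hand side of each member is one molecule, a six-membered carbon ring whose atoms run C5, C9, C1, C8, C7, C6. Two bonds form, C9-C5 and C7-C6, and they close this ring. C9-C1 drops to a single bond, C8-C7 drops to a single bond and C5-C6 drops to a single bond, while C1-C8 rises to a double bond. The one group that is changed is the substituent on C6: a chlorine atom in the chloro member, a trifluoromethyl group, bonded through its carbon, in the trifluoromethyl member. On both sides this group sits on C6, itself an atom whose bonds change: on the left-hand side C6 is one end of the double bond to C5, and on the right-hand side it is a ring carbon bonded to C5 and C7.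

The reaction energies compared are electronic ones, for the gas phase; lower means more negative or less positive, and a lower member is named only where the two differ by more than 1.0 kcal/mol; one definition serves both members: right-hand side less left-hand side, taken between the separate, relaxed molecules of the two sides; the four numbers rest on the structures optimised at B3LYP-D3(BJ)/def2-SVP. At B3LYP-D3(BJ)/def2-SVP the chloro member shows a reaction energy of -46.4 kcal/mol, the trifluoromethyl member one of -49.6 kcal/mol, so that the trifluoromethyl member lies 3.2 kcal/mol lower. Taken at B3LYP-D3(BJ)/def2-TZVP, the reaction energy is -37.8 kcal/mol in the chloro member's case and -39.7 kcal/mol in the trifluoromethyl member's; the difference comes to 1.9 kcal/mol, and the lower value belongs to the trifluoromethyl member. Subtracting the chloro member's reaction energy from the trifluoromethyl member's gives the energy of a formal exchange: the trifluoromethyl member's reaction forwards, the chloro member's backwards. As the level changes, the chloro member's reaction energy shifts by +8.6 kcal/mol, the trifluoromethyl member's by +9.9 kcal/mol; the difference reads -3.2 kcal/mol at B3LYP-D3(BJ)/def2-SVP and -1.9 kcal/mol at B3LYP-D3(BJ)/def2-TZVP and so changes by 1.3 kcal/mol. From 3,825 reactions of this class 3,580 pairs were formed and counted: one reaction energy shifts by 7.7 kcal/mol and a pair's difference by 0.4 kcal/mol (median sizes); in eight pairs out of ten the difference changes by 0.9 kcal/mol at most; for the 2,304 pairs that can be ranked at B3LYP-D3(BJ)/def2-SVP, the ranking at B3LYP-D3(BJ)/def2-TZVP is the same in 2,049, reversed in 27 and too close to call in 228; this pair was itself counted. For a pair of the class that was not counted, the difference at B3LYP-D3(BJ)/def2-SVP serves as the estimate at B3LYP-D3(BJ)/def2-TZVP, to within 0.9 kcal/mol eight times out of ten; the ranking is kept in 2,049 of 2,304 ranked pairs; single reaction energies are shifted at least twice as much, 7.7 kcal/mol against 0.4 kcal/mol in the median; what is measured is the change of level, not the error of either level. Held against that rule, this pair's difference changes by 1.3 kcal/mol, outside the rule's 0.9 kcal/mol; and the trifluoromethyl member keeps the lower reaction energy from B3LYP-D3(BJ)/def2-SVP to B3LYP-D3(BJ)/def2-TZVP.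

How often such an estimate holds was counted on some computed cases of the class; for further cases it may hold less often.

With the geometries unchanged, a better level, ωB97M-V/def2-TZVP, gives reaction energies of -47.4 kcal/mol for the chloro member and -49.8 kcal/mol for the trifluoromethyl member.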